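`O=c1o[cH:3][cH:6][cH:4][c:5]1C(F)(F)F.CS[C:1]#[CH:8]>>CS[C:1]1=[CH:8][C@H:3]2OC(=O)[C@:5]1(C(F)(F)F)[CH:4]=[CH:6]2`

`O=c1o[cH:3][cH:6][cH:4][c:5]1Cl.CS[C:1]#[CH:8]>>CS[C:1]1=[CH:8][C@@H:3]2OC(=O)[C@@:5]1(Cl)[CH:4]=[CH:6]2`

The two reactions shown share their class: either one, taken from left to right as drawn, is a Diels-Alder reaction of a 2-pyrone with an alkyne.

A single group separates the two reactions: on C5 of the pyrone, the trifluoromethyl member carries a trifluoromethyl group where the chloro member carries a chlorine atom. On the left-hand side of each reaction stand two molecules. One is that pyrone, a six-membered ring of one oxygen and five carbons, which runs from the ring oxygen through C3, C6, C4 and C5 to a carbonyl carbon and back to the ring oxygen. The other is the same alkyne in both members, with a methylsulfanyl group on C1 and a hydrogen on C8. On the right-hand side of each reaction stands one molecule, a bicycle with C3 and C5 as bridgeheads and three bridges between them: C8 and C1, C6 and C4, and the ring oxygen with the carbonyl carbon. The right-hand side has two bonds that the left-hand side lacks, C5-C1 and C3-C8. No pair of atoms bonded on the left-hand side is parted on the right-hand side. C1-C8, a triple bond on the left, is a double bond on the right. C4-C6 rises to a double bond, and C5-C4 and C6-C3 each drop to a single bond. The changed group stands on C5 on both sides, on an atom whose bonds change: on the left a ring carbon of the pyrone, on the right a bridgehead joined to C1 by the new bond.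

Two reaction energies within 1.0 kcal/mol of each other are too close to call; otherwise the more negative one is named as the lower; one definition serves both members: right-hand side less left-hand side, taken between the separate, relaxed molecules of the two sides; the four reaction energies are electronic energies, computed for the gas phase; reactants and products keep the structures optimised at B3LYP-D3(BJ)/def2-SVP, at whichever level their energy is computed.

The reaction energies at B3LYP-D3(BJ)/def2-SVP are -36.0 kcal/mol (the trifluoromethyl member) and -36.2 kcal/mol (the chloro member); with a difference of 0.2 kcal/mol no lower member is named.

At B3LYP-D3(BJ)/def2-TZVP, -27.1 kcal/mol is computed as the reaction energy of the trifluoromethyl member, -28.2 kcal/mol as that of the chloro member; the two differ by 1.1 kcal/mol, with the chloro member the lower.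

The chloro member's reaction energy less the trifluoromethyl member's equals the energy of an exchange on paper, in which the chloro member's reaction runs forwards and the trifluoromethyl member's backwards.

The shifts from B3LYP-D3(BJ)/def2-SVP to B3LYP-D3(BJ)/def2-TZVP are +8.9 kcal/mol (the trifluoromethyl member) and +8.0 kcal/mol (the chloro member); the difference was -0.2 kcal/mol and becomes -1.1 kcal/mol: a change of 0.9 kcal/mol.

In this class, where 533 pairs of 315 reactions are counted, the median sizes are 7.0 kcal/mol for the shift of a reaction energy and 0.5 kcal/mol for the change of a difference; in eight pairs out of ten the change stays at 1.0 kcal/mol or less; 414 pairs can be ranked at B3LYP-D3(BJ)/def2-SVP, and at B3LYP-D3(BJ)/def2-TZVP the ranking is unchanged in 377, reversed in none and lost, as too close, in 37; this pair was itself counted.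

For a pair of the class that was not counted, take the difference at B3LYP-D3(BJ)/def2-TZVP to be its value at B3LYP-D3(BJ)/def2-SVP: within 1.0 kcal/mol of that value eight times out of ten; the ranking is kept in 377 of 414 ranked pairs; single reaction energies are shifted at least twice as much, 7.0 kcal/mol against 0.5 kcal/mol in the median; the 1.0 kcal/mol reflects how the differences scatter, not how accurate either level is.

The rule, applied to this pair, misses by 0.9 kcal/mol, within the 1.0 kcal/mol allowed; no ranking can be given at B3LYP-D3(BJ)/def2-SVP; at B3LYP-D3(BJ)/def2-TZVP the chloro member is the lower.

How often such an estimate holds was counted on some computed cases of the class; for further cases it may hold less often.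

B3LYP-D3(BJ)/def2-TZVP puts the reaction energies too high: on the same geometries ωB97M-V/def2-TZVP gives -37.3 kcal/mol for the trifluoromethyl member and -37.4 kcal/mol for the chloro member. By those values the two reaction energies are too close to rank.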